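How high is the barrier for this step? Before any energy, let us read the drawing together.

`[Pd+:5]<-1<-2(<-[P:1](C)(CC[P:3]1(C)C)C)(<-[CH:6](C(=O)OC)=[CH2:2]2)[c:4]1cn(c(cc1)=O)-c1cc(Cl)ccc1>>[Pd+:5]1<-2<-3(<-[P:3](C)(C)CC[P:1]3(C)C)<-[cH]3n(c(cc[c:4]32[CH2:2][C@@H:6]1C(=O)OC)=O)-c1cc(ccc1)Cl`

What happens here is the shift of an aryl carbon from cationic palladium to a bound alkene. Let us take stock of the metal first. The neural network potential OrbMol v2 produced coordinates and energies. Now to the reading of the drawing. Arrows mark atoms through which ligands lend electrons to the metal, and neighbouring carbons with arrows are held side-on as one unit. Read that way, Pd5 at the start holds P1, P3, the ring carbon C4 and the alkene C6-C2 as one side-on unit. The ligands of Pd5 at the start include bis(dimethylphosphino)ethane. P1 and P3 each carry a pair of methyl groups, and the ethylene bridge between them makes a five-membered ring with Pd5. C4 belongs to a six-membered pyridone ring, whose nitrogen carries a phenyl group with chlorine at the meta position. C6 carries a methyl ester, and C2 is the terminal methylene carbon of the alkene. The whole is a singly charged cation, treated without a counterion.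

Which atoms move? As drawn, C4-C2 forms, Pd5-C2 breaks and Pd5-C4 loosens. After the step, C2 is a methylene group linking C4 and C6, and C6 holds the ester and Pd5. What becomes of the ring? The ring that moved stays on Pd5 at the end, side-on through C4 and its neighbour.

The drawing leaves some things open. Which ligands lie opposite one another on the metal? On Pd5, C4 lies opposite P1 at the start and C6 opposite P3 at the end, and no rearranged form was calculated. Does the alkene need to turn before the step begins? At the start the alkene already lies near the plane of the other ligands, and the cost of turning it from an upright form is not counted. Where does this step sit in the larger picture? This is one step of the cycle, from a complex treated as already formed.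

Now the shape at the three points. How far has the new bond come at the saddle? C4-C2 is 2.11 Å in the transition structure, against 2.73 Å in the first minimum and 1.53 Å in the second minimum. And the bond from the metal to the ring carbon? In the first minimum Pd5-C4 is 2.07 Å, at the transition state 2.12 Å. What of the metal and C2? Pd5-C2 measures 2.39 Å at the saddle, against 2.37 Å in the first minimum and 2.68 Å in the second minimum. Then the alkene carbons. In the first minimum C6-C2 is 1.36 Å, at the saddle point 1.41 Å, in the second minimum 1.52 Å. Pd5-C6 is 2.16 Å in the transition structure and 2.08 Å in the second minimum. And the phosphorus atoms? Pd5-P3 moves from 2.25 Å in the first minimum to 2.28 Å at the transition state and to 2.36 Å in the second minimum. At the transition state Pd5-P1 measures 2.30 Å; it is 2.36 Å in the first minimum and 2.25 Å in the second minimum.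

Now the answer to your question. OrbMol v2 approximates ωB97M-V/def2-TZVPD, and a small network taught at that level on similar steps corrected the electronic energies. Here is how to read what follows. The zero is the starting minimum, in gas-phase electronic energy. The step passes over a saddle point 5.4 kcal/mol above the start. The path was traced from one starting conformer. The second minimum sits 25.1 kcal/mol below the first. That leaves 30.5 kcal/mol for the reverse step.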